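Student: What happens to the silicon group on this four-membered ring, and how high is the barrier?

Tutor: Start with the groups in the drawing, `C[C@H]1C[N:7]([Si:1](C)(C)C)[C:9]1=[O:3]>>C[C@H]1C[N:7]=[C:9]1[O:3][Si:1](C)(C)C`. On the left, N7 carries the trimethylsilyl group through Si1, and the three methyl groups on that silicon stay on it from start to finish. N7 is also bonded to a ring methylene and to C9. C9 is a carbonyl carbon: it holds O3 by a double bond, and its other neighbours are N7 and the ring carbon that bears the methyl group. The molecule is built on a ring of four atoms, three carbons and one nitrogen, with an amide inside that ring.

Now read the right side. The atoms are the same on both sides, so this is a rearrangement of one molecule with no partner. Si1 stands on O3. N7 has two neighbours left, the ring methylene and C9, and it is joined to C9 by a double bond. O3 has two single bonds, one to C9 and one to Si1. The ring keeps its four atoms, and the methyl-bearing carbon is drawn alike on both sides, with no bond changing there.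

N7 and O3 are both bonded to C9, so the silicon passes between two atoms that share a neighbour. As drawn, no bond of the ring breaks. What does it cost to carry the silicon across?

Each number in a solvent rests on single points at the gas-phase geometries, in electronic energy at B3LYP-D3(BJ)/def2-SVP, and is set against the gas phase; the barrier is counted from the minimum at the reactant end of the path; up to 0.5 kcal/mol counts as about the same.

The calculation finds a barrier of 38.8 kcal/mol in the gas phase for this transfer of Si1.

In the conductor-like model acetonitrile raises the barrier by 1.8 kcal/mol and toluene raises it by 0.9 kcal/mol.

In SMD acetonitrile raises the barrier by 1.3 kcal/mol and toluene raises it by 0.8 kcal/mol.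

For each solvent the two continuum models, the conductor-like one and SMD, give barriers within 0.5 kcal/mol of each other.

The charges are IAO charges.

The labelled atoms are, as drawn, the silicon Si1, the oxygen O3, the nitrogen N7 and the ring carbon C9, and at them Si1-N7 breaks, Si1-O3 forms, N7-C9 rises to a double bond and C9-O3 drops to a single bond.

Signs aside, the labelled atoms bear about as much charge at the transition state as at the reactant end of the path.

In every 100 steps computed alike whose labelled atoms bear about as much charge, signs aside, at the transition state, acetonitrile in the conductor-like model lowers the barrier in 48, raises it in 17 and leaves it about the same in 35: this step belongs to the 17 with the higher barrier; in SMD acetonitrile raises this step's barrier.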